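What happens to the barrier of this double hydrogen transfer when the cyanomethyl group on the imine chain is exchanged for a difluoromethyl group?

Begin with the drawing: `COC[CH2:6][OH:7].C/[N:1]=[CH:8]/CCC#N>>COC[CH:6]=[O:7].C[NH:1][CH2:8]CCC#N`. In the alcohol `COC[CH2:6][OH:7]`, C6 carries O7 and a methoxymethyl group. In the imine `C/[N:1]=[CH:8]/CCC#N`, N1 carries a methyl group and C8 carries a methylene, and that methylene bears the cyanomethyl group. The other imine, `C/[N:1]=[CH:8]/CC(F)F`, bears a difluoromethyl group in the same place. The change therefore sits on none of the reacting atoms, and a methylene stands between it and C8. In both members H6-C8 and H7-N1 form, H6-C6 and O7-H7 break, C6-O7 rises to a double bond and C8-N1 drops to a single bond.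

From these structures, the forecaster reasoned that the motion of H6 towards C8 would be the demanding part. The barrier should then respond mainly to how electrophilic C8 would be. Both groups should draw electrons from C8, and that pull should fade with distance. The forecaster mistakenly pictured the fluorines as closer to C8 than the cyano group, when in fact the fluorines and the cyano carbon are the same number of bonds from C8. The forecaster concluded that the difluoromethyl group would polarise C8 more strongly. The forecaster expected the difluoromethyl member to have the lower barrier, and it guessed a size for the gap.

The setting, unless another is named: electronic energy, ωB97M-V/def2-TZVP//B3LYP-D3(BJ)/def2-SVP, the gas phase, with a barrier measured from the separated molecules. On the direction: the blind forecast that the difluoromethyl member would have the lower barrier holds: the barrier in electronic energy above the separated molecules at ωB97M-V/def2-TZVP//B3LYP-D3(BJ)/def2-SVP in the gas phase for the cyanomethyl member, 31.0 kcal/mol, is higher than that for the difluoromethyl member, 29.8 kcal/mol. The blind forecast of 1.5 kcal/mol for the gap by which the difluoromethyl member would lie below the other, both barriers taken in electronic energy above the separated molecules at ωB97M-V/def2-TZVP//B3LYP-D3(BJ)/def2-SVP in the gas phase, came out 0.3 kcal/mol too large, which counts as a hit. From one member to the other, the barrier in electronic energy above the separated molecules at ωB97M-V/def2-TZVP//B3LYP-D3(BJ)/def2-SVP in the gas phase of the difluoromethyl member lies 1.2 kcal/mol below that of the cyanomethyl member.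

Now look inside each transition state. Bond orders are Wiberg bond orders in the IAO basis, at B3LYP-D3(BJ)/def2-SVP. The transition state is central in both members. The optimised structures have H6-C8 at 1.56 Å and H7-N1 at 1.12 Å and H6-C6 at 1.27 Å and O7-H7 at 1.42 Å at the transition state of the cyanomethyl member. Beside that stands H6-C8 at 1.53 Å and H7-N1 at 1.15 Å and H6-C6 at 1.26 Å and O7-H7 at 1.35 Å at the transition state of the difluoromethyl member.

The group hangs on the chain at C8. The next question concerns H6, which arrives at C8 from C6. The two members are about the same in the H6-C8 distance, the H6-C6 distance, the mean share of their change in bond order that the four forming and breaking bonds have made and the synchronicity, all at the transition state. For the two bonds to H6, at the transition state of the cyanomethyl member, H6-C6 and H6-C8 are about equally far along, and at the transition state of the difluoromethyl member, H6-C6 and H6-C8 are about equally far along.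

Turning to H7, at the transition state of the cyanomethyl member, O7-H7 is further along than H6-C8, and O7-H7 and H7-N1 are about equally far along at the transition state of the cyanomethyl member. The difluoromethyl member comes next: at the transition state of the difluoromethyl member, H6-C8 is less advanced than O7-H7, and O7-H7 and H7-N1 are about equally far along at the transition state of the difluoromethyl member.

Where the step ends, the reaction energy in electronic energy between the separate, relaxed molecules of the two sides at ωB97M-V/def2-TZVP//B3LYP-D3(BJ)/def2-SVP in the gas phase for the cyanomethyl member, -0.4 kcal/mol, and that for the difluoromethyl member, -1.1 kcal/mol, are about the same.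

That leaves the bond that H7 breaks away from. O7-H7 at the transition state of the difluoromethyl member, 1.35 Å, is shorter than that bond at the transition state of the cyanomethyl member, 1.42 Å.

And the barrier and the O7-H7 distance at the transition state?

In this pair the lower barrier in electronic energy above the separated molecules at ωB97M-V/def2-TZVP//B3LYP-D3(BJ)/def2-SVP in the gas phase goes with the shorter O7-H7 distance at the transition state.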